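Start with the drawing, and read the groups before anything else: `Cl[C:8]1=[CH:7][CH:9]=[CH:4]C1.O=C/[CH:5]=[CH:1]/c1ccco1>>O=C[C@H:5]1[C@@:8]2(Cl)C[C@H:4]([CH:9]=[CH:7]2)[C@@H:1]1c1ccco1`. What sits on the reacting atoms? C8 carries the chlorine and C4 carries a hydrogen, and these two ends of the diene are linked by the ring methylene. On the other partner, C5 carries the formyl group and C1 carries the furan ring. As drawn, from left to right, this step is a Diels-Alder reaction.

Which bonds change? C8-C5 forms and C4-C1 forms. C5-C1 drops to a single bond, C8-C7 drops to a single bond, C9-C4 drops to a single bond, and C7-C9 rises to a double bond. The transition state here is exo, with the formyl group s-cis to the C5-C1 double bond, and with a ring of six reacting atoms.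

What should you look for in the barrier? From the structures alone, the forecaster reasoned that the formyl group and the furan ring should make the alkene a good match for the diene. It also expected the chlorine on C8 and the furan ring on C1 to push the barrier up, since both would stand in the way of the forming bonds. The forecaster reasoned that turning two pi bonds into two sigma bonds should release energy. It expected the lost conjugation of the alkene with the formyl group and the furan ring to offset part of that, along with the chlorinated bridgehead.

Now you need a convention. What follows is electronic energy at ωB97M-V/def2-TZVP on geometries from B3LYP-D3(BJ)/def2-SVP in the gas phase, with each barrier counted from the separated molecules, wherever nothing else is named. The calculation finds a 15.4 kcal/mol barrier above the separated molecules, in electronic energy at ωB97M-V/def2-TZVP//B3LYP-D3(BJ)/def2-SVP in the gas phase. The blind forecast of 19.0 kcal/mol for the barrier in electronic energy above the separated molecules at ωB97M-V/def2-TZVP//B3LYP-D3(BJ)/def2-SVP in the gas phase proved 3.6 kcal/mol too high.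

Keep the same saddle point and go through the kinds of energy. Next in line comes a 17.1 kcal/mol barrier above the separated molecules, in electronic energy with zero-point energy at ωB97M-V/def2-TZVP//B3LYP-D3(BJ)/def2-SVP in the gas phase. Enthalpy has a 16.4 kcal/mol barrier above the separated molecules, in enthalpy at ωB97M-V/def2-TZVP//B3LYP-D3(BJ)/def2-SVP in the gas phase.

The free energy of activation is the difference in free energy between the saddle point and the starting molecules, the quantity that enters a rate constant. Here you meet a 30.9 kcal/mol barrier above the separated molecules, in free energy (harmonic, 1 atm) at ωB97M-V/def2-TZVP//B3LYP-D3(BJ)/def2-SVP in the gas phase. The treatment of the low modes brings a 31.5 kcal/mol barrier above the separated molecules, in free energy (low modes after Grimme, 1 atm) at ωB97M-V/def2-TZVP//B3LYP-D3(BJ)/def2-SVP in the gas phase. And the standard state? The harmonic treatment has a 29.0 kcal/mol barrier above the separated molecules, in free energy (harmonic, 1 M) at ωB97M-V/def2-TZVP//B3LYP-D3(BJ)/def2-SVP in the gas phase, and the treatment of the low modes has a 29.6 kcal/mol barrier above the separated molecules, in free energy (low modes after Grimme, 1 M) at ωB97M-V/def2-TZVP//B3LYP-D3(BJ)/def2-SVP in the gas phase.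

Now hold the geometries and change the level. With the saddle point and the minima on both sides kept as optimised at B3LYP-D3(BJ)/def2-SVP, the barrier in electronic energy above the separated molecules in the gas phase comes to 10.2 kcal/mol at B3LYP-D3(BJ)/def2-SVP, 12.8 kcal/mol at M06-2X/6-311+G(d,p), 13.3 kcal/mol at ωB97X-D/def2-SVP and 15.4 kcal/mol at ωB97M-V/def2-TZVP. Going from B3LYP-D3(BJ)/def2-SVP to M06-2X/6-311+G(d,p)//B3LYP-D3(BJ)/def2-SVP, in electronic energy in the gas phase, raises the barrier, counted from the separated molecules, by 2.6 kcal/mol. Likewise, going from B3LYP-D3(BJ)/def2-SVP to ωB97X-D/def2-SVP//B3LYP-D3(BJ)/def2-SVP, in electronic energy in the gas phase, raises the barrier, counted from the separated molecules, by 3.1 kcal/mol.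

Where does the step lead? The path ends with a reaction energy of -19.5 kcal/mol between the minima at the two ends of the path, in electronic energy at ωB97M-V/def2-TZVP//B3LYP-D3(BJ)/def2-SVP in the gas phase. The geometry's own level has a reaction energy of -10.8 kcal/mol between the minima at the two ends of the path, in electronic energy at B3LYP-D3(BJ)/def2-SVP in the gas phase. The calculation also holds a reaction energy of -25.1 kcal/mol between the separate, relaxed molecules of the two sides, in electronic energy at ωB97M-V/def2-TZVP//B3LYP-D3(BJ)/def2-SVP in the gas phase. The blind forecast of -26.0 kcal/mol for the reaction energy in electronic energy between the separate, relaxed molecules of the two sides at ωB97M-V/def2-TZVP//B3LYP-D3(BJ)/def2-SVP in the gas phase proved 0.9 kcal/mol too low, which counts as a hit.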